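`[O:3]=[CH:4][NH:8][CH2:2][C:9]#[CH:1]`

Two bonds have to be made here, C2-C1 and O3-C9, and one has to be given up, N8-C2. The starting material is `[O:3]=[CH:4][NH:8][CH2:2][C:9]#[CH:1]`, a formamide whose nitrogen N8 carries a propargyl group: the methylene carbon C2 is bonded to N8 and to C9, and C9 is tied to the terminal carbon C1. The product is `[H]/[N:8]=[CH:4]/[O:3][C:9]1=[CH:1][CH2:2]1`. In it C2 has left the nitrogen and is bonded to C1, so C9, C1 and C2 make up a ring of three carbons. The oxygen O3 now sits on C9. Along the way C9-C1 drops to a double bond, O3-C4 drops to a single bond, and C4-N8 rises to a double bond, which leaves N8 as an imine nitrogen that keeps its hydrogen.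

At the saddle point the reacting atoms form a ring of six atoms. That saddle point and the minima on both sides of it were optimised at B3LYP-D3(BJ)/def2-SVP; the other levels are single points on those geometries.

As a bench chemist I ask two plain things. How high is the barrier for this rearrangement? And how far does the answer differ from one level to another?

A word on conventions comes before any energy: unless something else is named, an energy here is an electronic energy at B3LYP-D3(BJ)/def2-SVP in the gas phase, and a barrier is counted from the minimum at the reactant end of the path.

For the climb itself, the calculation finds a barrier in electronic energy above the minimum at the reactant end of the path at B3LYP-D3(BJ)/def2-SVP in the gas phase that comes to 79.6 kcal/mol. The product end of the path is reached with a 36.8 kcal/mol reaction energy in electronic energy between the minima at the two ends of the path at B3LYP-D3(BJ)/def2-SVP in the gas phase.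

Next comes the level that leaves out the dispersion term. It gives a barrier in electronic energy above the minimum at the reactant end of the path at B3LYP/def2-SVP//B3LYP-D3(BJ)/def2-SVP in the gas phase that comes to 80.4 kcal/mol, along with a 36.7 kcal/mol reaction energy in electronic energy between the minima at the two ends of the path at B3LYP/def2-SVP//B3LYP-D3(BJ)/def2-SVP in the gas phase. Put as a shift, at B3LYP-D3(BJ)/def2-SVP, in electronic energy, the D3(BJ) dispersion term moves the barrier, counted from the minimum at the reactant end of the path, by 0.8 kcal/mol, which counts as about the same.

The remaining level returns a barrier in electronic energy above the minimum at the reactant end of the path at ωB97M-V/def2-TZVP//B3LYP-D3(BJ)/def2-SVP in the gas phase that comes to 83.1 kcal/mol. Its value for the whole step is a 36.5 kcal/mol reaction energy in electronic energy between the minima at the two ends of the path at ωB97M-V/def2-TZVP//B3LYP-D3(BJ)/def2-SVP in the gas phase. For the barrier, going from B3LYP-D3(BJ)/def2-SVP to ωB97M-V/def2-TZVP//B3LYP-D3(BJ)/def2-SVP, in electronic energy in the gas phase, raises the barrier, counted from the minimum at the reactant end of the path, by 3.5 kcal/mol.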